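`N#CC[N:4]=[N+:8]=[N-:5].CC(=O)N[C:1](C)=[CH2:6]`

This case is best read from the substituents inward. The azide carries a cyanomethyl group on N4, the nitrogen at the substituted end of its three-nitrogen chain. N8 is the central nitrogen and bears the formal positive charge, while N5 is the unsubstituted terminal nitrogen and bears the formal negative charge. In the alkene partner, the two ends of the double bond are unalike: C1 carries a methyl group and the nitrogen of an acetamide unit, and C6 is a methylene end with two hydrogens. The reaction as drawn is `N#CC[N:4]=[N+:8]=[N-:5].CC(=O)N[C:1](C)=[CH2:6]>>CC(=O)N[C@@:1]1(C)[N:4](CC#N)[N:8]=[N:5][CH2:6]1`.

Comparing the two sides atom by atom, N4 becomes attached to C1 and N5 to C6. The substituted end of the azide thus joins the substituted end of the alkene, and the two terminal atoms join each other. Two bonds form, N4-C1 and N5-C6, and the two partners become a single molecule. The product contains a five-membered ring made up of three nitrogens and two carbons. In this ring, N4 now has three single bonds, to C1, to N8 and to the cyanomethyl group, and N8 and N5 are joined by a double bond, with the formal charges gone. C1 bears four different groups, the methyl group, the acetamide nitrogen, N4 and C6, and it is drawn with one defined configuration. The cyano group and the acetamide unit are drawn alike on both sides. At the saddle point, the reacting atoms C1, N4, N8, N5 and C6 form a ring of five atoms.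

No structure was relaxed in a solvent: each number there rests on single points at the gas-phase geometries and is set against the gas phase; energies are electronic, at B3LYP-D3(BJ)/def2-SVP, the barrier counted from the complex of the two partners; 0.5 kcal/mol or less counts as about the same. The calculation assigns this step a barrier of 17.6 kcal/mol in the gas phase. Acetonitrile lowers the barrier by 0.8 kcal/mol in the conductor-like model and lowers it by 1.5 kcal/mol in SMD. Toluene lowers the barrier by 0.3 kcal/mol in the conductor-like model and lowers it by 1.1 kcal/mol in SMD: the first counts as about the same as in the gas phase. In the conductor-like model the barrier comes out about the same in acetonitrile and in toluene: 0.5 kcal/mol apart. Charges are IAO charges. The labelled atoms are the three azide nitrogens N4, N8 and N5 and the two alkene carbons C1 and C6; at these atoms N4-C1 and N5-C6 form, and N4-N8 and C1-C6 each drop to a single bond. At the transition state the labelled atoms bear 0.22 e less charge, signs aside, than at the reactant end of the path. Take 100 steps computed alike whose labelled atoms bear over 0.10 e less charge, signs aside, at the transition state: acetonitrile in the conductor-like model lowers the barrier in 31 of them, leaves it about the same in 36 and raises it in 33; this step is among the 31 with the lower barrier; in SMD acetonitrile lowers this step's barrier.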